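`C/[CH:1]=[CH:3]/[CH:7]=[CH:4]/Cl.FC[CH:5]=[O:2]`

Both reactions share one diene, `C/[CH:1]=[CH:3]/[CH:7]=[CH:4]/Cl`, and both bring an aldehyde to it. C1 and C4 are the ends of the diene. C5 and O2 are the reacting atoms of the aldehyde. I write the fluoro case out: `C/[CH:1]=[CH:3]/[CH:7]=[CH:4]/Cl.FC[CH:5]=[O:2]>>C[C@@H:1]1[CH:3]=[CH:7][C@H:4](Cl)[O:2][C@H:5]1CF`. C1-C5 forms. C4-O2 forms. C3-C7 rises to a double bond. C1-C3 drops to a single bond, and so does C7-C4. C5-O2 drops to a single bond as well. In both members the reacting atoms form a ring of six atoms at an exo transition state.

Now the one difference. The fluoro member uses `[O:2]=[CH:5]CF`. The 1,3-dioxolan-2-yl member uses `[O:2]=[CH:5]CC1OCCO1`. In each, a methylene carbon is bound to C5, and that methylene keeps its bonds throughout. The changed group stands on this methylene. It is neither on a reacting atom nor next to one. Does a change out there reach the barrier? Does it reach C1-C5? Does it reach C4-O2? Does it reach the end of the step?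

I start with the barrier. Unless the sentence names something else, read every energy as electronic energy at ωB97M-V/def2-TZVP on geometries from B3LYP-D3(BJ)/def2-SVP in the gas phase and every barrier as measured from the separated molecules. In the calculation, from the fluoro member to the 1,3-dioxolan-2-yl member the barrier in electronic energy above the separated molecules at ωB97M-V/def2-TZVP//B3LYP-D3(BJ)/def2-SVP in the gas phase goes down by 1.4 kcal/mol, from 25.7 kcal/mol to 24.3 kcal/mol.

Next I go to the two transition states. The bond orders are of Wiberg's kind, in the IAO basis, at B3LYP-D3(BJ)/def2-SVP. C5 carries the methylene, and I take its new bond C1-C5 now. The optimised structure has C1-C5 measuring 2.07 Å at the transition state of the fluoro member. Its counterpart shows C1-C5 measuring 2.04 Å at the transition state of the 1,3-dioxolan-2-yl member.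

Now I turn to C4-O2, and to how far and how evenly the new bonds have come. The two members are about the same in the C4-O2 distance, the mean share of their change in bond order that the two forming bonds have made and the synchronicity, all at the transition state.

Which bond is further along in the dioxolanyl case? At the transition state of the 1,3-dioxolan-2-yl member, C1-C5 is further along than C4-O2. And where on the path does the saddle point stand? The transition state is central in both members.

I move on to the products. One is `C[C@@H]1C=C[C@H](Cl)O[C@H]1CF`, the other `C[C@@H]1C=C[C@H](Cl)O[C@H]1CC1OCCO1`. For the two ends of the path, the calculation has it that the reaction energy in electronic energy between the separate, relaxed molecules of the two sides at ωB97M-V/def2-TZVP//B3LYP-D3(BJ)/def2-SVP in the gas phase for the fluoro member, -33.3 kcal/mol, is lower than that for the 1,3-dioxolan-2-yl member, -31.9 kcal/mol.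

One last question: how do the two barriers stand at the level of the geometries? The computed answer is that the barrier in electronic energy above the separated molecules at B3LYP-D3(BJ)/def2-SVP in the gas phase for the fluoro member, 19.3 kcal/mol, is higher than that for the 1,3-dioxolan-2-yl member, 17.5 kcal/mol.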